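What happens to the atoms when these two molecules meet, and how high is the barrier of the step?

Start with the groups on and next to the reacting atoms, as the reaction is drawn: `C/[N+:8]([CH2-:9])=[CH:6]/C#N.C[Si](C)(C)[C:4]#[CH:3]>>C[Si](C)(C)[C:4]1=[CH:3][CH2:9][N:8](C)[C@@H:6]1C#N`. Take the reactant `C/[N+:8]([CH2-:9])=[CH:6]/C#N` from its centre outward. N8 carries a positive formal charge and a methyl group, and that methyl group plays no part in the bond changes. On one side of N8 lies C9, a methylene end with a negative formal charge. On the other side lies C6, joined to N8 by a double bond, and C6 bears one hydrogen and the cyano group. The three atoms C9, N8 and C6 make a chain with a carbon at each end.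

Now the alkyne `C[Si](C)(C)[C:4]#[CH:3]`. C4 and C3 are joined by a triple bond. C4 bears the trimethylsilyl group and C3 bears a hydrogen. This gives a two-atom unit, again with a carbon at each end.

A chain of three atoms and a unit of two can join end to end, and the product `C[Si](C)(C)[C:4]1=[CH:3][CH2:9][N:8](C)[C@@H:6]1C#N` shows how they pair up. It has a five-membered ring holding one nitrogen and four carbons. The carbon with the cyano group is bonded to the carbon with the trimethylsilyl group, so C6-C4 forms. The methylene end is bonded to the carbon with the hydrogen, so C9-C3 forms. Two new bonds form in this one step. The ring keeps a double bond between C3 and C4, where the alkyne had a triple bond. N8 has three single bonds in the product and no formal charge, and it still bears its methyl group. C6 now carries four different groups: hydrogen, the cyano group, N8 and C4.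

That leaves the height of the barrier.

Energies are electronic, at B3LYP-D3(BJ)/def2-SVP; the barrier is counted from the complex of the two partners; each number in a solvent rests on single points at the gas-phase geometries and is set against the gas phase; 0.5 kcal/mol or less counts as about the same. The calculation finds a barrier of 5.4 kcal/mol in the gas phase. In the conductor-like model acetonitrile raises the barrier by 0.9 kcal/mol and toluene raises it by 0.5 kcal/mol: the second counts as about the same as in the gas phase. In SMD acetonitrile raises the barrier by 0.9 kcal/mol and toluene raises it by 0.4 kcal/mol: the second counts as about the same as in the gas phase. The conductor-like model and SMD lie within 0.5 kcal/mol of each other in the barrier, for each solvent. By charge is meant the IAO charge. The labelled atoms are C9, N8 and C6 of the three-atom chain and C3 and C4 of the alkyne, and at them C6-C4 and C9-C3 form while C4-C3 goes from a triple to a double bond. The labelled atoms bear 0.13 e less charge, whatever its sign, at the transition state than at the reactant end of the path. In every 100 of the 7,221 steps computed alike whose labelled atoms bear over 0.10 e less charge, signs aside, at the transition state, acetonitrile in the conductor-like model lowers the barrier in 31, raises it in 32 and leaves it about the same in 37: this step belongs to the 32 with the higher barrier; in SMD acetonitrile raises this step's barrier.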